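Trust nothing yet but the drawing: `[CH2:2]=[NH+:6][CH2-:9].N#CC[CH:1]=[CH2:8]>>N#CC[C@H:1]1[CH2:9][NH:6][CH2:2][CH2:8]1`. On the left, C2 and C9 are both methylene ends, joined through N6. N6 carries one hydrogen and the formal positive charge, and C9 carries the formal negative charge. On the alkene, C8 is a methylene end with two hydrogens, while C1 holds one hydrogen and the cyanomethyl group. The cyano group itself stands one methylene away from C1, so it sits on neither alkene carbon.

The step drawn here, read from left to right, is a 1,3-dipolar cycloaddition of an azomethine ylide to an alkene.

The drawing fixes the connections. C2-C8 forms and C9-C1 forms. C2-N6 drops to a single bond, and C8-C1 drops to a single bond. The product is a saturated ring of five atoms. In that ring N6 keeps its hydrogen and bears no formal charge, and C1 keeps the cyanomethyl group. The transition state is endo.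

The drawing ends there, and the rest needs a calculation. Any number needs its terms. The level is B3LYP-D3(BJ)/def2-SVP in the gas phase, the energies are given in electronic energy and a barrier is counted from the complex of the two partners, unless something else is named. Charges are IAO charges and bond orders are Wiberg bond orders in the IAO basis.

Take the pairs C2 and C8, C9 and C1: what separates them near the start of the stretch? Once 2% of the stretch of the path in which the bonds change lies behind, the electronic energy at B3LYP-D3(BJ)/def2-SVP in the gas phase has come to 0.4 kcal/mol above the complex of the two partners; C2-C8 measures 2.73 Å (bond order 0.12), C9-C1 measures 2.78 Å (0.11).

Where along that stretch does the transition state lie? The transition state comes at 25% of the stretch of the path in which the bonds change.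

How high does it stand? The climb comes out as a 1.3 kcal/mol barrier at B3LYP-D3(BJ)/def2-SVP in the gas phase, in electronic energy, above the complex of the two partners. Right beside it stands a 2.1 kcal/mol barrier at ωB97M-V/def2-TZVP//B3LYP-D3(BJ)/def2-SVP in the gas phase, in electronic energy, above the complex of the two partners.

A position in per cent of the stretch is one measure, and a sceptic asks for a second: how far have the two forming bonds moved in bond order at that transition state? The two forming bonds have made 19% of their change in bond order at the transition state, on average: by that measure (under 40% early, over 60% late) it is early; where it lies on the way, in per cent of the stretch, is another measure.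

The path has a single stage.

Back to C2-C8 and C9-C1, then. What do their lengths and bond orders read near the close of the stretch, and where is the energy by then? Once 98% of the stretch of the path in which the bonds change lies behind, the electronic energy at B3LYP-D3(BJ)/def2-SVP in the gas phase has come to 50.7 kcal/mol below the complex of the two partners; C2-C8 measures 1.66 Å (bond order 0.95), C9-C1 measures 1.74 Å (0.91).

At 98% of that stretch the path is not yet at its end: the energy there lies 9.1 kcal/mol above the minimum at the product end of the path. The calculation gives a -59.8 kcal/mol reaction energy at B3LYP-D3(BJ)/def2-SVP in the gas phase, in electronic energy, between the minima at the two ends of the path. For steps much like this one the more reliable ωB97M-V/def2-TZVP puts the reaction energy about 8 kcal/mol lower than B3LYP-D3(BJ)/def2-SVP does, which would make it about -68 kcal/mol for this step.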